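Which bonds have to be made and broken in `C[Se@@:6](=[O:1])[CH2:7][CH2:2]c1cccc(C#N)c1>>C[Se:6][OH:1].N#Cc1cccc([CH:2]=[CH2:7])c1`? H2-O1 forms; H2-C2 and C7-Se6 break.

The step drawn here, read from left to right, is a selenoxide syn elimination.

What is the molecule on the left? Se6 is the selenium of the selenoxide, double-bonded to O1, with a methyl group of its own, and it is drawn as a stereocentre. C7 is a methylene carbon joined to Se6 and to C2, and C2 is the benzylic carbon. H2 is one of the two hydrogens on C2, the carbon next to the one that holds selenium. O1 carries no hydrogen on this side.

What sits on C2 beyond its hydrogens and C7? A benzene ring, with a cyano group at the meta position relative to C2.

What stands on the right? Two molecules. In the selenium compound, O1 is singly bonded to Se6 and holds the former H2 as a hydroxyl group, and Se6 has the methyl group as its one carbon partner; the stereocentre is gone. The other molecule is the aryl alkene: C2-C7 rises to a double bond, C7 is a terminal methylene end, and C2 holds the ring and one hydrogen.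

Both reaction energies are taken between the separate, relaxed molecules of the two sides, the reactant side's energy being taken off the product side's; everything here is at B3LYP-D3(BJ)/def2-SVP in the gas phase, the geometries and harmonic frequencies too; in this class one molecule becomes two; each species counts as an ideal gas at 1 atm, 298.15 K.

This step's reaction energy: 2.2 kcal/mol in electronic energy, -12.9 kcal/mol in free energy; the correction is -15.1 kcal/mol.

One molecule ends as two, so vibration has turned into free motion: the entropy term alone comes to -13.4 kcal/mol; the rest of the correction, -1.7 kcal/mol, is zero-point energy and thermal enthalpy.

Leaving the class aside and counting all 8,144 computed steps in which one molecule becomes two, none larger than 24 non-hydrogen atoms, around a median of -15.1 kcal/mol, four in five of the corrections lie from -17.1 kcal/mol to -13.3 kcal/mol; a step of an unknown class can go by this: take 15.1 kcal/mol off its electronic reaction energy, give or take 2.0 kcal/mol. That margin comes from the steps counted, most of which lose a small molecule, and does not hold for every class: many steps that split a molecule take off about 18 kcal/mol.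

In this one class 106 steps are counted: median correction -15.1 kcal/mol, four fifths of them between -16.4 kcal/mol and -14.1 kcal/mol; this step lies inside that range.

For a further step of the class: take 15.1 kcal/mol off its electronic reaction energy to obtain the one in free energy; margin 1.3 kcal/mol, that range's farthest reach from its median; such a margin covers the correction alone and says nothing of how accurate either reaction energy is.

For this step the coarser estimate, -12.9 kcal/mol, meets the computed value to the tenth.

With the class's median, 2.2 kcal/mol less 15.1 kcal/mol, the estimate for this step, -12.9 kcal/mol, meets the computed value to the tenth; here the two rules come equally near.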